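Start with the groups on the reacting atoms, and read them off this one line: `COc1cccc(/[N:6]=[C:3](\C)[N-:2][N+:5]#[C:7]C)c1>>COc1cccc(-[n:6]2[c:7](C)[n:5][n:2][c:3]2C)c1`. As drawn, from left to right, this step is a ring closure of an N-imidoyl nitrile imine to a 4H-1,2,4-triazole. What do you see on the left? An open chain of five atoms runs from N6 through C3, N2 and N5 to C7, and its two ends, N6 and C7, have no bond between them. What sits on N6? A phenyl ring, and that ring carries a methoxy group meta to N6. What sits on C7? A methyl group, and C7 is triply bonded to N5. C3, the carbon between N6 and N2, carries a second methyl group. N2 and N5 have no substituent at all; N2 bears the formal negative charge and N5 the formal positive one. And the right-hand side? The product has a five-membered ring built from those same five atoms, three nitrogens and two carbons. Which bond is new? C7-N6 forms, and it closes the ring. Which bonds are gone? None: no atom leaves its partner anywhere along the chain. What differs is how the bonds of the chain are drawn. C3-N6 drops to a single bond. N2-C3 rises to a double bond. C7-N5, a triple bond on the left, stands as a double bond on the right. The formal charges on N2 and N5 are gone, and N6 is now bonded to three atoms: C3, C7 and a carbon of the phenyl ring. The energies are electronic, in the gas phase; the geometries come from B3LYP-D3(BJ)/def2-SVP and stay the same at both levels; a reaction energy is the difference between the reactant and the product, each at its lowest located minimum. This step's reaction energy reads -55.4 kcal/mol at M06-2X/def2-TZVP and -59.6 kcal/mol at ωB97M-V/def2-TZVP: the reaction energy shifts by -4.2 kcal/mol. Within the class, over 33 counted steps, the shift has its median at -3.8 kcal/mol; -4.3 kcal/mol to -3.4 kcal/mol holds eight of ten; this step, one of those counted, lies inside that span. With a further step of this class in hand, the reaction energy at ωB97M-V/def2-TZVP is estimated as the one at M06-2X/def2-TZVP less 3.8 kcal/mol; 0.5 kcal/mol is the margin (how far that span reaches from its median); it is the shift's spread that the margin measures: how near either level comes to the true value is another matter. For this step the rule yields -55.4 kcal/mol less 3.8 kcal/mol, that is -59.2 kcal/mol, where ωB97M-V/def2-TZVP gives -59.6 kcal/mol; the two values lie 0.4 kcal/mol apart, inside the margin.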